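`C[CH:8](N)[C:9](OO)=[CH2:3]`

What has to be made and broken at C9-H8, C8-C3, C8-H8 and C9-C3 in this step, `C[CH:8](N)[C:9](OO)=[CH2:3]>>C[C@:8]1(N)[CH2:3][C@H:9]1OO`?

Let us start from the drawing. The bonds that change in this step: a carbon-carbon bond forms, a carbon-hydrogen bond forms, a carbon-hydrogen bond breaks and a carbon-carbon double bond becomes a single bond; the members of its class, steps that start from one molecule, drawn from a public data set and recomputed here, share this pattern. In the steps of one class the same bonds change and the same ones share an atom; the members have at most 9 non-hydrogen atoms.

Now look at the atoms that carry those changes. The reactant is a single open-chain molecule, and the product is an isomer of it, with the same atoms on both sides of the arrow. C3 is a terminal methylene carbon, doubly bonded to C9. C9 carries a hydroperoxy group, whose two oxygen atoms form a chain, and it is singly bonded to C8. C8 carries a methyl group, an amino group and the hydrogen H8. With C9 as its fourth neighbour, C8 has four different substituents, and the drawing gives it no configuration.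

Take each bond by its labels. C8-H8 breaks, and H8 ends up on the neighbouring carbon, where C9-H8 forms. C8-C3 forms, which joins the methylene carbon to C8. C9-C3 drops to a single bond.

What is new in the product is a three-membered carbon ring made of C3, C8 and C9. C8 now bears the methyl and amino groups as its two substituents outside the ring, and C9 bears the hydroperoxy group and the former H8. Both C8 and C9 are drawn with a defined configuration.

B3LYP-D3(BJ)/def2-SVP for energies, geometries and harmonic frequencies alike, an ideal gas at 298.15 K and 1 atm; in this class one molecule passes through the saddle point, and barriers count from the minimum at the reactant end of the path. Zero-point energy, thermal enthalpy and entropy all change on the way up; the first two changes, and minus the temperature times the third, make the electronic barrier a free energy of activation. This step has an electronic barrier of 55.5 kcal/mol; in free energy it stands at 52.0 kcal/mol: a correction of -3.5 kcal/mol. 53 steps of the class are counted: their median correction is -3.0 kcal/mol, and four of five run from -4.1 kcal/mol to -1.1 kcal/mol; this step's correction lies inside that range. A margin of 1.9 kcal/mol around the electronic barrier less 3.0 kcal/mol took in at least four in five of these steps: keep it for a further step. Applied here the rule yields 52.5 kcal/mol, the calculation 52.0 kcal/mol; that leaves 0.5 kcal/mol, which is inside the margin.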